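In the reaction `Clc1ccc([C:4]#[N+:8][S-:6])cc1.COC(=O)[CH:5]=[CH2:3]>>COC(=O)[C@@H:5]1[S:6][N:8]=[C:4](c2ccc(Cl)cc2)[CH2:3]1`, two bonds have to be made, C4-C3 and S6-C5, and none has to be broken outright: C4-N8 and C3-C5 each stay in place with a reduced bond order.

The left side holds two molecules. The nitrile sulfide `[S-:6][N+:8]#[C:4]c1ccc(Cl)cc1` has a chain of three atoms running from C4 through N8 to S6, with C4 triply bonded to N8, a formal positive charge on N8 and a formal negative charge on S6. The alkene `[CH2:3]=[CH:5]C(=O)OC` is methyl acrylate, with C5 doubly bonded to C3. The right side holds one molecule, `COC(=O)[C@H]1CC(c2ccc(Cl)cc2)=NS1`, which contains a five-membered ring with a carbon-nitrogen double bond in it. The step drawn here, read from left to right, is a 1,3-dipolar cycloaddition of a nitrile sulfide to an alkene.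

Consider first what each reacting atom carries. C4 has no hydrogen and bears the para-chlorophenyl group: the benzene ring is attached directly at C4, and the chlorine stands on the ring carbon opposite that attachment. N8 is bonded to C4 and S6 and carries nothing else, and S6 is attached to N8 alone. On the alkene, C3 is a methylene end, with two hydrogens and C5 as its only other neighbour. C5 carries one hydrogen and the methyl ester group, attached through the carbonyl carbon.

The new bonds join the two ends of the nitrile sulfide to the two alkene carbons. C4-C3 forms between the aryl-bearing carbon and the methylene end. S6-C5 forms between sulfur and the ester-bearing carbon. Walking round the ring of the product, the path runs from C5 to S6, on to N8, to C4, to C3 and back to C5. C3-C5 drops to a single bond. C4-N8 is drawn triple on the left and double on the right, and the product is drawn with neither of the formal charges. S6 stays attached to N8 and now has C5 as its second neighbour. In the product, the aryl group stands on C4, the ester group stands on C5 beside sulfur, and C3 is a methylene group between C4 and C5.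

Counted from the complex of the two partners, the energies are electronic, at B3LYP-D3(BJ)/def2-SVP in the gas phase; how far a bond has come is measured by the share made of its change in Wiberg bond order from end to end of the path. The barrier comes to 11.8 kcal/mol, the reaction energy to -33.3 kcal/mol. The saddle point has C4-C3 at 2.25 Å (bond order 0.28) and S6-C5 at 2.80 Å (bond order 0.20). 25%: so far, on the mean, the two forming bonds have come at the saddle point; over 410 steps of the class, computed alike, the median is 27%, and the middle eight tenths run from 22% to 32%: this step lies inside that span. Up to a reaction energy of -33.6 kcal/mol, their median, these steps make up the more downhill half, with saddle points at a median of 26%; the other half at 29%: in this class the bonds have come less far at the saddle points of the more downhill steps; this step is of the less downhill half. Three classes, computed alike and ordered by their median reaction energies, each with that median and, behind it, the median of how far the bonds have come at its saddle points: this step's own class, 410 steps: -33.6 kcal/mol, 27%; 45 steps of the kind a 1,3-dipolar cycloaddition of an azimine to an alkene: -26.9 kcal/mol, 39%; 382 steps of the kind an azide-tetrazole ring closure: +0.9 kcal/mol, 36%. Within 5 points of the median of this step's class: there lie eight of ten or more of its steps, and so much a next step of the class has to allow for; less far the more downhill that next step is. This step's reaction energy is better taken from ωB97M-V/def2-TZVP, which on the same geometries gives -43.8 kcal/mol. At ωB97M-V/def2-TZVP the median reaction energy for this step's class would be about -44 kcal/mol in place of -33.6 kcal/mol. At ωB97M-V/def2-TZVP the median reaction energy for the azide-tetrazole ring closure would be about -5 kcal/mol in place of +0.9 kcal/mol, so over half of the steps counted for it are downhill, not uphill.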